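Which bonds are made and lost in the step `CCC[C@H:6]([C:5]#[CH:1])[O:4][S:7]C>>CCC[CH:6]=[C:5]=[CH:1][S@@:7](C)=[O:4]`, and how does this step stand within its class?

In the reactant, `[CH:1]#[C:5][C@@H:6](CCC)[O:4][S:7]C`, C6 carries a propyl chain, one hydrogen, O4 and the alkyne carbon C5; the triple bond C1-C5 ends at C1, which bears one hydrogen, and O4 is joined to S7, which bears a methyl group. The product is `CCC[CH:6]=[C:5]=[CH:1][S@@:7](C)=[O:4]`. As drawn, from left to right, this step is a [2,3]-sigmatropic rearrangement of a propargylic sulfenate to an allenyl sulfoxide. The product is an allene: C6, C5 and C1 stand in a row joined by two double bonds, with S7 on the end carbon C1 and O4 double-bonded to S7. New on the product side is the bond C1-S7; gone is the bond C6-O4. C5-C6 is single in the reactant and double in the product, C1-C5 is triple in the reactant and double in the product, and O4-S7 is single in the reactant and double in the product. The stereocentre drawn at C6 in the reactant is gone in the product, where S7 is the drawn stereocentre.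

One set of geometries, optimised at B3LYP-D3(BJ)/def2-SVP, serves both levels; by reaction energy is meant the difference between the reactant and the product, each at its lowest located minimum; electronic energies in the gas phase are used throughout. This step's reaction energy reads 3.5 kcal/mol at B3LYP-D3(BJ)/def2-SVP and -3.2 kcal/mol at ωB97M-V/def2-TZVP: a shift of -6.7 kcal/mol; the reaction energy's sign turns between the two levels. For this class (89 counted steps), the median shift is -7.8 kcal/mol and eight of ten fall between -9.2 kcal/mol and -6.7 kcal/mol; this step, one of those counted, lies at the upper end of that span. For a further step of this class, the class's rule gives that step's reaction energy at ωB97M-V/def2-TZVP as the one at B3LYP-D3(BJ)/def2-SVP less 7.8 kcal/mol, allowing 1.4 kcal/mol, that span's farthest reach from its median; the margin tells how well the one level can stand in for the other in this class, not how accurate either is. Worked on this step, 3.5 kcal/mol less 7.8 kcal/mol makes -4.3 kcal/mol, against -3.2 kcal/mol at ωB97M-V/def2-TZVP; the difference, 1.1 kcal/mol, is inside the margin.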